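Faced with `c12c(CCc3ccccc3[C@]23[C@H]2[C@@H]3C[N:9](C2)C)ccc(c1)Cl.[CH3:2][Br:8]>>c12[C@@]3(c4c(CCc2cccc1)ccc(Cl)c4)[C@@H]1C[N+:9](C)(C[C@H]31)[CH3:2].[Br-:8]`, the forecaster reasoned that two neutral partners would have to become a pair of separated charges. As drawn, the step is a displacement of halide from an alkyl halide by a tertiary amine. In the drawing, N9 carries one methyl group and sits in a five-membered ring, and that ring shares an edge with a cyclopropane. The third cyclopropane carbon also belongs to a seven-membered ring fused to two benzene rings, one of which bears a chlorine. C2 is the carbon of the bromomethane and carries Br8. N9-C2 forms and C2-Br8 breaks.

The forecaster argued that the cost of separating charge would have to be paid largely in the barrier. It reasoned that several features should moderate that cost. Bromide was thought to be a good leaving group with a fairly weak bond to carbon, and the open methyl carbon should offer easy access. The forecaster judged the nitrogen to be a fairly basic amine, and it reasoned that tying two substituents into the ring would leave the lone pair exposed. The forecaster expected the large framework with its two aryl rings to help carry the developing ammonium charge. It judged the chloro group too remote to matter much, and it thought the cyclopropane would exert only a slight pull.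

For the geometry, the forecaster pictured the lone pair of N9 attacking C2 from the back side. It reasoned that the bromide would have to be pulled well away before the attraction within the ion pair paid off. The forecaster expected C2-Br8 to be clearly stretched, and it expected N9-C2 to stay well beyond its final length.

A neural network potential named OrbMol v2 produced energies and structures. Barriers start from the complex of both partners, as gas-phase electronic energy, unless noted. The step has a 23.3 kcal/mol barrier. The blind forecast of 18.0 kcal/mol for the barrier ended up 5.3 kcal/mol too low. The barrier belongs to a single starting conformer.

Now to the two changing bonds. Charges and Wiberg bond orders are from GFN2-xTB. The optimised product has an N9-C2 distance of 1.50 Å in the path's last minimum, and the saddle point has N9-C2 of length 1.95 Å at the transition state. The forecast of 2.10 Å for N9-C2 was 0.15 Å too long. The calculation also shows N9-C2 with a bond order of 0.38. For the bond that breaks, the saddle point has C2-Br8 with a bond order of 0.56. The reactant has C2-Br8 at 1.94 Å at the path's reactant end, and the saddle point has C2-Br8 at 2.46 Å in the transition state. The forecast of 2.45 Å for C2-Br8 lay 0.01 Å too short. The potential stands in for ωB97M-V in def2-TZVPD.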